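Notes to self on this pair. Draw the reactant `C[C@@:7]1(c2c(F)c(F)c(F)c(F)c2F)[CH:5]=[CH:3][O:8]1`: a four-membered ring of O8, C7, C5 and C3, with the double bond between C5 and C3. C7 is the ring carbon that carries two groups, a methyl and an aryl ring. The whole step is `C[C@@:7]1(c2c(F)c(F)c(F)c(F)c2F)[CH:5]=[CH:3][O:8]1>>C/[C:7](c1c(F)c(F)c(F)c(F)c1F)=[CH:5]/[CH:3]=[O:8]`. O8-C7 breaks and the ring opens to a chain. O8-C3 rises to a double bond, C5-C7 rises to a double bond, and C3-C5 drops to a single bond, leaving an aldehyde at one end. The partner reactant is `C[C@@:7]1(c2cccc(F)c2)[CH:5]=[CH:3][O:8]1`. The methyl stays, and the one thing changed is the aryl group on C7: pentafluorophenyl in one member, 3-fluorophenyl in the other. That group sits directly on an atom that loses a bond.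

What to expect from the drawings alone? The forecaster reasoned that the stretching bond would pull electron density toward O8 and leave positive charge on C7. It argued that a 3-fluorophenyl ring could still donate into that charge. Five fluorines should make the pentafluorophenyl ring a poor donor, and that should raise its barrier. The forecaster expected the 3-fluorophenyl member to have the lower barrier, and it guessed a definite gap between the two. It reasoned that a transition state short of a full cation would keep that gap in check.

Barriers are counted from the reactant at its lowest located minimum; unless something else is named they are given in electronic energy, in the gas phase, at ωB97M-V/def2-TZVP//B3LYP-D3(BJ)/def2-SVP. The blind forecast that the 3-fluorophenyl member would have the lower barrier holds: the barrier in electronic energy above the reactant at its lowest located minimum at ωB97M-V/def2-TZVP//B3LYP-D3(BJ)/def2-SVP in the gas phase for the 3-fluorophenyl member, 26.5 kcal/mol, is lower than that for the pentafluorophenyl member, 28.4 kcal/mol. On the size of the gap, the blind forecast of 2.5 kcal/mol for the gap by which the 3-fluorophenyl member would lie below the other, both barriers taken in electronic energy above the reactant at its lowest located minimum at ωB97M-V/def2-TZVP//B3LYP-D3(BJ)/def2-SVP in the gas phase, came out 0.6 kcal/mol too large, which counts as a hit. Going from the pentafluorophenyl member to the 3-fluorophenyl member, the barrier in electronic energy above the reactant at its lowest located minimum at ωB97M-V/def2-TZVP//B3LYP-D3(BJ)/def2-SVP in the gas phase of the 3-fluorophenyl member lies 1.9 kcal/mol below that of the pentafluorophenyl member.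

Now the two saddle points, starting from the bond on the carbon that bears the aryl group. By bond order is meant the Wiberg bond order in the IAO basis, at B3LYP-D3(BJ)/def2-SVP. The two members are about the same in the O8-C7 distance and the share of its change in bond order that O8-C7 has made, all at the transition state. Along the path, the transition state is central in both members. At the far end of the step, the reaction energy in electronic energy between the separate, relaxed molecules of the two sides at ωB97M-V/def2-TZVP//B3LYP-D3(BJ)/def2-SVP in the gas phase for the pentafluorophenyl member, -24.7 kcal/mol, and that for the 3-fluorophenyl member, -23.9 kcal/mol, are about the same. For the level used for the geometries, the barrier in electronic energy above the reactant at its lowest located minimum at B3LYP-D3(BJ)/def2-SVP in the gas phase for the pentafluorophenyl member, 23.9 kcal/mol, is higher than that for the 3-fluorophenyl member, 21.9 kcal/mol.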